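The forecaster thought first of the two carbon ends of the ylide in `C/[N+:3]([CH2-:6])=[CH:1]/[C:9](C)=O.C[CH:7]=[CH2:2]>>C[N:3]1[CH2:6][CH2:2][C@@H:7](C)[C@H:1]1[C:9](C)=O`. As drawn, from left to right, this step is a 1,3-dipolar cycloaddition of an azomethine ylide to an alkene. Partner A is `[CH2-:6]/[N+:3](C)=[CH:1]\[C:9](C)=O`, which bears C1, N3, C6 and C9, and partner B is `[CH2:2]=[CH:7]C`, which bears C2 and C7.

As drawn, N3 carries the formal positive charge and a methyl group, and it is double-bonded to C1. C6 is a methylene end with the formal negative charge, and C1 carries the acetyl group, whose carbonyl carbon is C9. In the alkene, C7 carries a methyl group and C2 is the terminal carbon. Two bonds form, C1-C7 and C6-C2, while C7-C2 and C1-N3 each drop to a single bond. The product as drawn holds a five-membered ring with one nitrogen. Around that ring the atoms run N3, C6, C2, C7, C1 and back to N3. The acetyl group stays on C1 and the methyl group stays on C7, so these two substituents end up on neighbouring ring carbons.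

The forecaster reasoned, probably wrongly, that C6 bore most of the negative charge and would be the more nucleophilic end, which in an acyl-stabilised ylide is usually the enolate-like carbon, here C1. On the same probably mistaken view, it reasoned that the acetyl group would draw electron density from C1 and leave that end less nucleophilic. The forecaster thought C2 the better site for a new bond because it was the unsubstituted terminal carbon. The methyl group on C7 was thought to work against bonding at that end. C6-C2 should then be the shorter forming bond at the transition state and C1-C7 the longer one. Both should stay long beside their final lengths with the ring still open, so the transition state was expected to be early. The forecaster reasoned that propene was an unactivated alkene and that the acetyl group stabilised the ylide. It reasoned that the barrier above the complex of the partners should rest on that pairing.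

The path runs in one stage, through a transition state of exo shape, with the acetyl carbonyl group s-cis to the reacting C1-N3 double bond. The optimised saddle point has a C1-C7 distance of 2.70 Å at the transition state. The forecast of 2.45 Å for C1-C7 proved 0.25 Å too short. On the methylene side the same structure has a C6-C2 distance of 2.13 Å. The forecast of 2.18 Å for C6-C2 proved 0.05 Å too long, which counts as a hit. The ring at the close of the path is reached at a C1-C7 distance of 1.56 Å at the product end of the path and a C6-C2 distance of 1.52 Å.

How far have the bonds come at the saddle point? The bond orders are of Wiberg's kind, in the IAO basis and the charges are IAO charges, at B3LYP-D3(BJ)/def2-SVP. The two new bonds stand at a bond order of 0.20 for C1-C7 at the transition state and a bond order of 0.41 for C6-C2. Among the bonds already present, the same structure has a bond order of 1.56 for C7-C2, a bond order of 1.21 for C1-C9 and a bond order of 1.33 for C6-N3. C1-C7 stands at 20% of its change in bond order, and C6-C2 stands at 40% of its change in bond order. The two forming bonds have made 30% of their change in bond order on average. The blind forecast that the transition state would be early holds: the transition state is early.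

The alkene carbons can be traced along the path. The path opens with C7 with a charge of -0.11 e at the reactant end of the path and C2 with a charge of -0.31 e. The saddle point comes with C7 with a charge of -0.12 e at the transition state and C2 with a charge of -0.30 e. Over each whole partner, the same point shows a net charge of 0.02 e on partner A at the transition state and a net charge of -0.02 e on partner B at the transition state.

The energies come next. Unless something else is named, barriers are counted from the complex of the two partners and given in electronic energy with zero-point energy, in the gas phase, at ωB97M-V/def2-TZVP//B3LYP-D3(BJ)/def2-SVP. Bending the partners into the saddle-point shape has its price: the electronic distortion energy of partner A at B3LYP-D3(BJ)/def2-SVP in the gas phase, 10.6 kcal/mol, is larger than that of partner B, 8.0 kcal/mol. Against that price stands an electronic interaction energy of -17.7 kcal/mol between the two distorted partners at the transition state at B3LYP-D3(BJ)/def2-SVP in the gas phase. For the whole step, the calculation gives a reaction energy of -44.3 kcal/mol in electronic energy with zero-point energy between the minima at the two ends of the path at ωB97M-V/def2-TZVP//B3LYP-D3(BJ)/def2-SVP in the gas phase. Level after level on the same structures (the saddle point and the minima on both sides, from B3LYP-D3(BJ)/def2-SVP), the barrier in electronic energy with zero-point energy above the complex of the two partners in the gas phase reads 7.8 kcal/mol at B3LYP-D3(BJ)/def2-SVP, 10.3 kcal/mol at B3LYP/6-31G(d), 11.2 kcal/mol at M06-2X/def2-TZVP, 11.2 kcal/mol at ωB97X-D/6-311+G(d,p) and 11.4 kcal/mol at ωB97M-V/def2-TZVP. The blind forecast of 14.0 kcal/mol for the barrier in electronic energy with zero-point energy above the complex of the two partners at ωB97M-V/def2-TZVP//B3LYP-D3(BJ)/def2-SVP in the gas phase proved 2.6 kcal/mol too high.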